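How much does the computed barrier of this step depend on the method, and what do I allow for on the next step of its kind?

Let us begin with the groups that sit on the reacting atoms, as drawn: `C[O:2][C@H:4](C)[C@@:1](C)(N)[CH:8](C)C>>C[O:2][C@@:1](C)(N)[C@H:4](C)[CH:8](C)C`. The class of this step gathers steps that start from one molecule, drawn from two public data sets and recomputed alike, in each of which, as here, a carbon-carbon bond forms, a carbon-oxygen bond forms, a carbon-carbon bond breaks and a carbon-oxygen bond breaks. In the steps of one class the same bonds change and the same ones share an atom; the members have at most 10 non-hydrogen atoms.

The reactant is an open-chain amino ether with ten non-hydrogen atoms. C4 carries the methoxy group through O2, along with one methyl group and one hydrogen. O2 also holds a methyl group. The neighbouring carbon, C1, carries a methyl group, an amino group and C8, and it has no hydrogen. C8 is the branching carbon of an isopropyl group, with two methyl groups and one hydrogen of its own. C1 and C4 are both stereocentres with a drawn configuration.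

Four bonds change in this step. C1-C8 breaks and C4-O2 breaks, while C4-C8 forms and C1-O2 forms. At the saddle point, C1, C4, C8 and O2 make up a ring of four atoms. In the product, an isomer of the reactant, C1 bears the methoxy group beside its methyl and amino groups, and C4 bears the isopropyl group beside its methyl group and hydrogen.

Electronic energies in the gas phase, barriers from the minimum at the reactant end of the path; both levels on geometries from B3LYP-D3(BJ)/def2-SVP. -0.8 kcal/mol: by so much this step's barrier moves from M06-2X/def2-TZVP, 90.5 kcal/mol, to ωB97M-V/def2-TZVP, 89.7 kcal/mol. Its class, 95 steps computed alike, has a median of -1.0 kcal/mol for that change, with eight of ten from -2.8 kcal/mol to -0.1 kcal/mol: this step lies inside that span. A median move of -1.0 kcal/mol is less than the scatter around it: the allowance counts for more than the median; what carries over to a next step computed alike is the barrier at M06-2X/def2-TZVP plus the class's median, with an allowance of 1.8 kcal/mol, as an estimate of the barrier at ωB97M-V/def2-TZVP: of the steps counted, eight of ten or more bear that out. Taken as it is, this step's barrier at M06-2X/def2-TZVP misses the one at ωB97M-V/def2-TZVP by 0.8 kcal/mol; adding the median gives 89.5 kcal/mol and leaves 0.2 kcal/mol: within the allowance. This step belongs to the 95 steps counted.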